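`[CH2:6]=[CH:8][CH:2]=[CH2:3].C[N:10](C)/[CH:1]=[CH:5]/C=O`

Two new bonds have to be made here, C6-C1 and C3-C5, and nothing is cut outright. The diene `[CH2:6]=[CH:8][CH:2]=[CH2:3]` offers its two methylene ends, C6 and C3. The other partner, `C[N:10](C)/[CH:1]=[CH:5]/C=O`, offers the double bond C1-C5, which carries a dimethylamino group on C1 and an aldehyde group on C5. With labels on the reacting atoms the whole change is `[CH2:6]=[CH:8][CH:2]=[CH2:3].C[N:10](C)/[CH:1]=[CH:5]/C=O>>C[N:10](C)[C@H:1]1[CH2:6][CH:8]=[CH:2][CH2:3][C@@H:5]1C=O`.

The rest of the bookkeeping can be read off the drawings. C6-C8 drops to a single bond, and C2-C3 drops to a single bond as well. C8-C2, the middle bond of the diene, rises to a double bond. C1-C5 drops to a single bond. The product `CN(C)[C@H]1CC=CC[C@@H]1C=O` is a cyclohexene with the amino group and the aldehyde group on neighbouring ring carbons.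

At the saddle point, six of the labelled atoms form a ring: C1, C5, C3, C2, C8 and C6. N10 stands outside that ring, attached to C1. The diene is s-cis there, and the approach is exo.

What I want to know as somebody who plans reactions is plain. How high is the hill between the two separate molecules and the cyclohexene? How much energy comes back once the ring is closed? And how far does the answer depend on the level chosen for the energy? All structures, the saddle point and the minima on both sides, were optimised once only, and the other levels took those structures over unchanged.

A word on conventions before any energy: barriers are counted from the separated molecules; unless something else is named they are given in electronic energy, in the gas phase, at B3LYP-D3(BJ)/def2-SVP.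

For the geometry's own level the calculation finds a barrier in electronic energy above the separated molecules at B3LYP-D3(BJ)/def2-SVP in the gas phase that comes to 19.6 kcal/mol. The ring closure comes with a reaction energy of -28.0 kcal/mol in electronic energy between the separate, relaxed molecules of the two sides at B3LYP-D3(BJ)/def2-SVP in the gas phase.

Now the other levels, one name after another. What does the hill look like at each? The next one shows a barrier in electronic energy above the separated molecules at B3LYP/6-31G(d)//B3LYP-D3(BJ)/def2-SVP in the gas phase that comes to 30.5 kcal/mol. Against the starting level, in electronic energy in the gas phase, the change from B3LYP-D3(BJ)/def2-SVP to B3LYP/6-31G(d)//B3LYP-D3(BJ)/def2-SVP raises the barrier, counted from the separated molecules, by 10.9 kcal/mol. Its value for the closure is a reaction energy of -19.6 kcal/mol in electronic energy between the separate, relaxed molecules of the two sides at B3LYP/6-31G(d)//B3LYP-D3(BJ)/def2-SVP in the gas phase.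

Then the level with the triple-zeta basis set, which has a barrier in electronic energy above the separated molecules at B3LYP-D3(BJ)/def2-TZVP//B3LYP-D3(BJ)/def2-SVP in the gas phase that comes to 23.6 kcal/mol. Here in electronic energy in the gas phase, the change from B3LYP-D3(BJ)/def2-SVP to B3LYP-D3(BJ)/def2-TZVP//B3LYP-D3(BJ)/def2-SVP raises the barrier, counted from the separated molecules, by 4.0 kcal/mol. Alongside stands a reaction energy of -21.4 kcal/mol in electronic energy between the separate, relaxed molecules of the two sides at B3LYP-D3(BJ)/def2-TZVP//B3LYP-D3(BJ)/def2-SVP in the gas phase.

Two levels remain. One of them yields a barrier in electronic energy above the separated molecules at ωB97X-D/6-311+G(d,p)//B3LYP-D3(BJ)/def2-SVP in the gas phase that comes to 25.1 kcal/mol, and in electronic energy in the gas phase, the change from B3LYP-D3(BJ)/def2-SVP to ωB97X-D/6-311+G(d,p)//B3LYP-D3(BJ)/def2-SVP raises the barrier, counted from the separated molecules, by 5.5 kcal/mol. For the closure it has a reaction energy of -32.8 kcal/mol in electronic energy between the separate, relaxed molecules of the two sides at ωB97X-D/6-311+G(d,p)//B3LYP-D3(BJ)/def2-SVP in the gas phase.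

The other one returns a barrier in electronic energy above the separated molecules at ωB97M-V/def2-TZVP//B3LYP-D3(BJ)/def2-SVP in the gas phase that comes to 25.2 kcal/mol. With it goes a reaction energy of -32.7 kcal/mol in electronic energy between the separate, relaxed molecules of the two sides at ωB97M-V/def2-TZVP//B3LYP-D3(BJ)/def2-SVP in the gas phase. As for the shift, in electronic energy in the gas phase, the change from B3LYP-D3(BJ)/def2-SVP to ωB97M-V/def2-TZVP//B3LYP-D3(BJ)/def2-SVP raises the barrier, counted from the separated molecules, by 5.6 kcal/mol.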